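`C[C:1](=O)[O:6][N:9]=[C:4]=N`

Reading this one as a synthetic chemist, I start with what is on the page. An acetyl group sits on O6 through its carbonyl carbon C1. O6 is bonded to N9, and N9 opens a cumulated chain: it is double-bonded to C4, and C4 is double-bonded to a terminal nitrogen that carries one hydrogen. So C1 stands two bonds from N9, and C4 stands two bonds from O6. The step as drawn is `C[C:1](=O)[O:6][N:9]=[C:4]=N>>[H]/N=[C:4]1\[N:9]([C:1](C)=O)[O:6]1`. Comparing the two sides, the acetyl group ends up on N9, and O6 ends up bonded to C4. O6 and N9 stay bonded to each other. The product holds a three-membered ring of C4, N9 and O6, with the terminal nitrogen double-bonded to C4 outside the ring. C1-N9 forms, O6-C4 forms and C1-O6 breaks, while N9-C4 drops to a single bond.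

What should such a step look like from the structures alone? The forecaster pictured the acetyl group hopping from O6 to the neighbouring N9. It reasoned that the lone pair on N9 would attack the carbonyl carbon C1. C1-N9 was expected to change before C1-O6, in the manner of an ordinary acyl transfer. Once the acetyl group had largely moved, O6 would become electron rich and would attack C4. The forecaster argued that ring closure could only come behind the acyl transfer, so the path should run in two stages. The forecaster judged that a three-membered ring holding the acylated nitrogen would be costly, so the transition state should lie late and look like the ring-closed product. It reasoned that the barrier would have to pay for lost carbonyl conjugation, a tight four-centre geometry and the beginnings of the new ring.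

Now the path, followed from the reactant end to the product end. Unless something else is named, an energy here is an electronic energy at B3LYP-D3(BJ)/def2-SVP in the gas phase, and a barrier is counted from the minimum at the reactant end of the path. Bond orders are Wiberg bond orders in the IAO basis.

To begin, look at the distances across the two new bonds and at the old bond to the acetyl carbon. At 1% of the stretch of the path in which the bonds change the electronic energy at B3LYP-D3(BJ)/def2-SVP in the gas phase is 21.2 kcal/mol above the minimum at the reactant end of the path, with C1-N9 at 2.29 Å (bond order 0.02), O6-C4 at 2.04 Å (0.07), C1-O6 at 1.40 Å (0.92).

Where does the transition state lie? The transition state lies at 64% of the stretch of the path in which the bonds change. In the calculation, the reacting atoms form a ring of four atoms at the transition state. Which distances go with that spot? At 64% of the stretch of the path in which the bonds change the electronic energy at B3LYP-D3(BJ)/def2-SVP in the gas phase is 61.3 kcal/mol above the minimum at the reactant end of the path, with C1-N9 at 1.96 Å (bond order 0.32), O6-C4 at 1.43 Å (0.79), C1-O6 at 1.75 Å (0.44). The blind forecast that the transition state would be late does not hold: judged by how far the bond changes have come, the transition state is central.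

How much does that top cost? The climb comes out as a barrier in electronic energy above the minimum at the reactant end of the path at B3LYP-D3(BJ)/def2-SVP in the gas phase that comes to 61.3 kcal/mol. Beside it stands a barrier in electronic energy above the minimum at the reactant end of the path at ωB97M-V/def2-TZVP//B3LYP-D3(BJ)/def2-SVP in the gas phase that comes to 56.4 kcal/mol. On the height of the climb, the blind forecast of 42.0 kcal/mol for the barrier in electronic energy above the minimum at the reactant end of the path at B3LYP-D3(BJ)/def2-SVP in the gas phase was 19.3 kcal/mol too low.

And do the bonds change together or one after the other? Along the path O6-C4 changes before C1-N9. The two new bonds can be placed on the stretch: O6-C4 is half changed at 40% of the stretch of the path in which the bonds change, and C1-N9 is half changed at 73% of that stretch. For the bond that breaks, C1-O6 is half changed at 59% of that stretch. The forecast that ring closure would come behind the acyl transfer does not hold. Turning to the acetyl carbon's two bonds, the blind forecast that C1-N9 would change before C1-O6 along the path has the numbers leaning against it: they put C1-O6 ahead, though not by enough on every measure for a firm call. Over the whole step, the forecast that the path would run in two stages does not hold: the path has a single stage.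

Past the top, the same three bonds are the ones to read again: the new bond at N9, the new bond at C4, and the old bond at O6. At 97% of the stretch of the path in which the bonds change the electronic energy at B3LYP-D3(BJ)/def2-SVP in the gas phase is 33.1 kcal/mol above the minimum at the reactant end of the path, with C1-N9 at 1.51 Å (bond order 0.87), O6-C4 at 1.33 Å (0.99), C1-O6 at 2.15 Å (0.06). The point at 97% of that stretch is not the path's end: its energy stands 14.9 kcal/mol above the minimum at the product end of the path. The step as a whole comes with a reaction energy in electronic energy between the minima at the two ends of the path at B3LYP-D3(BJ)/def2-SVP in the gas phase that comes to 18.2 kcal/mol.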